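`C1C[N+:4]([O-:9])=[CH:7]C1.CO[C:3](C)=[CH2:6]>>CO[C@@:3]1(C)[O:9][N:4]2CCC[C@@H:7]2[CH2:6]1`

`C1C[N+:4]([O-:9])=[CH:7]C1.C[C:3](C(F)(F)F)=[CH2:6]>>C[C@@:3]1(C(F)(F)F)[O:9][N:4]2CCC[C@H:7]2[CH2:6]1`

Read from left to right, both reactions drawn here are of one class: each is a 1,3-dipolar cycloaddition of a nitrone to an alkene.

Single change between the two drawings: C3 of the alkene carries a methoxy group in the methoxy member and a trifluoromethyl group in the trifluoromethyl member. Nothing else differs. Nitrone partner, both members: a five-membered ring holding N4, with C7 double-bonded to N4, O9 single-bonded to N4, a formal positive charge on N4 and a formal negative charge on O9; three methylene carbons close the ring from C7 back to N4. Alkene partner: C6 is a bare methylene end, double-bonded to C3, and C3 also carries a methyl group. Two bonds form, C7-C6 and O9-C3, the same pair in both members. None breaks as drawn; C7-N4 drops to a single bond and C6-C3 drops to a single bond. The changed group therefore sits directly on C3, an atom that takes a new bond. Products: each is a fused bicyclic of two five-membered rings sharing the C7-N4 bond. One ring is the original nitrone ring; the new ring runs C3, O9, N4, C7, C6. C3 ends up with four non-hydrogen neighbours: O9, C6, the methyl group and the changed group.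

A barrier means, for both members, the height above the separated molecules; two barriers that lie 1.0 kcal/mol or less apart count as too close to call; both levels use one set of geometries, optimised at B3LYP-D3(BJ)/def2-SVP; the kind of energy and the medium stay the same throughout: electronic energy, in the gas phase.

The barriers at B3LYP-D3(BJ)/def2-SVP are 9.2 kcal/mol for the methoxy member and 5.6 kcal/mol for the trifluoromethyl member; the gap is 3.6 kcal/mol, and the lower barrier is the trifluoromethyl member's.

At ωB97M-V/def2-TZVP the barrier is 14.3 kcal/mol for the methoxy member and 11.3 kcal/mol for the trifluoromethyl member, a gap of 3.0 kcal/mol with the trifluoromethyl member as the lower.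

From B3LYP-D3(BJ)/def2-SVP to ωB97M-V/def2-TZVP the methoxy member's barrier moves by +5.1 kcal/mol and the trifluoromethyl member's by +5.7 kcal/mol; taken as the trifluoromethyl member's barrier less the methoxy member's, the gap is -3.6 kcal/mol at B3LYP-D3(BJ)/def2-SVP and -3.0 kcal/mol at ωB97M-V/def2-TZVP, a move of 0.6 kcal/mol.

Across 340 counted pairs of 432 reactions in this class, a single barrier moves by a median of 5.3 kcal/mol, the gap of a pair by a median of 0.6 kcal/mol, signs left aside; eight of ten gaps stay within 1.0 kcal/mol; 249 of the pairs have a gap that is called at B3LYP-D3(BJ)/def2-SVP: at ωB97M-V/def2-TZVP the order is kept in 214 of these, turned round in 1 and too close to call in 34; this pair is one of those counted.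

Where a further pair of the class comes in, the gap at ωB97M-V/def2-TZVP is usually found within 1.0 kcal/mol of the gap at B3LYP-D3(BJ)/def2-SVP; against a gap's 0.6 kcal/mol, a barrier's own median move is 5.3 kcal/mol: twice as much or more; what is counted is what the change of level does to a pair's gap, not the error of either level.

This pair's own move of the gap, 0.6 kcal/mol, lies within the 1.0 kcal/mol that covers eight cases of ten; the trifluoromethyl member has the lower barrier at B3LYP-D3(BJ)/def2-SVP and at ωB97M-V/def2-TZVP alike: the order holds.

How often such an estimate holds was counted on some computed cases of the class; for further cases it may hold less often.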